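In `[CH2:2]=[O+:7][O-:6].COc1cccc([CH:4]=[CH2:9])c1>>COc1cccc([C@@H:4]2[O:6][O:7][CH2:2][CH2:9]2)c1`, C4 carries one hydrogen and a benzene ring whose methoxy group stands meta to the alkene, and C9, its partner in the double bond, is a methylene end. As drawn, from left to right, this step is a 1,3-dipolar cycloaddition of a carbonyl oxide to an alkene. The three-atom component is `[CH2:2]=[O+:7][O-:6]`: C2 is a methylene carbon doubly bonded to O7, O7 bears the formal positive charge, and O6, the terminal oxygen, bears the formal negative charge. The alkene is `COc1cccc([CH:4]=[CH2:9])c1`, a styrene whose double bond joins C4 to C9. On the product side stands one molecule, `COc1cccc([C@@H:4]2[O:6][O:7][CH2:2][CH2:9]2)c1`. Two bonds form: C2-C9 forms between the two methylene ends, and O6-C4 forms between the terminal oxygen and the aryl-bearing carbon. C2-O7 drops to a single bond, and C9-C4 drops to a single bond. The product drawing carries no formal charges. The new ring has five members: two adjacent oxygen atoms and three carbons. C4 is drawn in that ring with a defined configuration, as its one stereocentre. One set of geometries, optimised at B3LYP-D3(BJ)/def2-SVP, serves both levels; the comparison is of electronic energies in the gas phase; a reaction energy is the difference between the separate, relaxed molecules of the two sides. At B3LYP-D3(BJ)/def2-SVP this step's reaction energy is -66.4 kcal/mol; at ωB97M-V/def2-TZVP it is -70.7 kcal/mol; the shift is -4.3 kcal/mol. Over 241 counted steps of this class, the median shift is -4.2 kcal/mol and eight of ten fall between -5.1 kcal/mol and -3.0 kcal/mol; this step is among those counted and lies inside that span. For a further step of this class, take 4.2 kcal/mol off the value at B3LYP-D3(BJ)/def2-SVP, and the result estimates that step's reaction energy at ωB97M-V/def2-TZVP, allowing 1.2 kcal/mol (how far that span reaches from its median); the margin tells how well the one level can stand in for the other in this class, not how accurate either is. On this step: -66.4 kcal/mol less 4.2 kcal/mol gives -70.6 kcal/mol; the value computed at ωB97M-V/def2-TZVP is -70.7 kcal/mol, a gap of 0.1 kcal/mol, inside the margin.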